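How far along its path does the saddle point lie when boron trichloride meets this alkyne, and does the step go with others of its kind?

Let us start with the drawing and read it slowly: `CC(C)(C(F)(F)F)[C:6]#[CH:8].Cl[B:7](Cl)[Cl:2]>>CC(C)(C(F)(F)F)/[C:6](=[CH:8]/[Cl:2])[B:7](Cl)Cl`. The alkyne is `[CH:8]#[C:6]C(C)(C)C(F)(F)F`. Its triple bond runs between C6 and C8. C8 is the terminal carbon and carries one hydrogen. C6 carries a quaternary carbon, and that carbon holds two methyl groups and a trifluoromethyl group. The trifluoromethyl group therefore stands next to C6, one carbon away, and the two methyl groups stand at the same distance in bonds. The other partner is boron trichloride, `Cl[B:7](Cl)[Cl:2]`. B7 holds three chlorines, and one of them carries the label Cl2. The two unlabelled chlorines stay on boron from one side of the arrow to the other. The product is `CC(C)(/C(=C/Cl)B(Cl)Cl)C(F)(F)F`.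

As drawn, from left to right, this step is a haloboration of an alkyne, boron and the halogen adding to one side over four centres.

Now read the labels across the arrow, atom by atom. B7 ends up on C6, so C6-B7 is a new bond. Cl2 ends up on C8, so C8-Cl2 is a new bond. Cl2 has left boron, so B7-Cl2 breaks. That makes two bonds that form and one that breaks. C6-C8 is drawn triple in the alkyne and double in the product. In the alkyne, C6 has two neighbours, C8 and the quaternary carbon; in the product it has three, with B7 the new one. C8 likewise has two neighbours in the alkyne, the hydrogen and C6, and three in the product, with Cl2 the new one. The chlorine Cl2 has one neighbour in both structures: B7 on the left of the arrow, C8 on the right. B7 has three neighbours in both structures as well, with C6 in the place of Cl2. The methyl groups and the trifluoromethyl group are drawn alike on both sides. So your question comes down to these three bonds, and to how far each has come at the saddle point.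

How far a bond has come means the share that it has made of its change in Wiberg bond order between the path's two ends; energies are electronic, at B3LYP-D3(BJ)/def2-SVP, in the gas phase, counted from the complex of the two partners. 19.6 kcal/mol is the barrier, -12.0 kcal/mol the reaction energy. At the saddle point C6-B7 measures 1.74 Å (bond order 0.62), C8-Cl2 measures 2.50 Å (bond order 0.19) and B7-Cl2 measures 1.91 Å (bond order 0.85). 38%: so far, on the mean, the three forming and breaking bonds have come at the saddle point; over 35 steps of the class, computed alike, the median is 41%, and the middle eight tenths run from 36% to 46%: this step lies inside that span. Up to a reaction energy of -12.2 kcal/mol, their median, these steps make up the more downhill half, with saddle points at a median of 40%; the other half at 43%: in this class the bonds have come less far at the saddle points of the more downhill steps; this step is of the less downhill half. Three classes, computed alike and ordered by their median reaction energies, each with that median and, behind it, the median of how far the bonds have come at its saddle points: a 1,5-electrocyclisation of a C-vinyl nitrile ylide, 73 steps: -42.9 kcal/mol, 25%; this step's class, 35 steps: -12.2 kcal/mol, 41%; a 1,5-shift of an acyl group from oxygen to nitrogen, 35 steps: -6.4 kcal/mol, 37%. Eight of ten or more of the steps of this step's class keep within 5 points of its median; allow for as much on a next step of the class; less far the more downhill that next step is.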